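Notes to self on a double hydrogen transfer. The forecaster saw only the structures, the bonds that change, the level, the medium and the question; it saw no number of the calculation. So start where it started, with the reaction as drawn: `[H]/[N:4]=[C:9](\C)N.C[CH2:2][NH:3]O>>C[CH:9](N)[NH2:4].C/[CH:2]=[N:3]\O`. Partner A is `C[CH2:2][NH:3]O`, which bears C2, N3, H2 and H3, and partner B is `[H]/[N:4]=[C:9](\C)N`, which bears N4 and C9.

Reading the drawing: C2 carries a methyl group and H2. N3 carries a hydroxyl oxygen and H3. C9 carries a methyl group and an amino group, and it is double-bonded to N4. H2 moves from C2 to C9, and H3 moves from N3 to N4. That makes C9-H2 and N4-H3 the two bonds that form, and C2-H2 and H3-N3 the two that break. C2-N3 rises to a double bond, and C9-N4 drops to a single bond. The reacting atoms form a ring of six atoms at the transition state: C2, H2, C9, N4, H3 and N3.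

Now the forecast. The forecaster reasoned that partner A would gain a carbon-nitrogen double bond stabilised by the lone pair of the hydroxyl oxygen. It expected partner B to lose the delocalisation of its amidine unit. It reasoned that these two effects would roughly cancel. The forecaster thought the barrier would be set mostly by the cost of reorganising four bonds at once through the ring. It judged that the amidine nitrogen would be a decent base but no strongly polarised acceptor. The forecaster inferred a single figure for the barrier from these points.

The forecaster expected the two transfers to be out of step. It argued that the oxygen beside N3 and the lone pair on N4 would make the transfer of H3 the easier and earlier one. The transfer of H2 should lag, with C2-H2 only moderately stretched. It guessed a length for H3-N3 and one for N4-H3 with H3 still in flight between them. The forecaster judged that one transfer ahead and one behind would put the transition state at the centre of the path.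

Energies next: the level is ωB97M-V/def2-TZVP//B3LYP-D3(BJ)/def2-SVP in the gas phase and the energies are given in electronic energy, unless something else is named; a barrier is counted from the separated molecules. For the overall step there is a 3.7 kcal/mol reaction energy in electronic energy between the separate, relaxed molecules of the two sides at ωB97M-V/def2-TZVP//B3LYP-D3(BJ)/def2-SVP in the gas phase. On the geometries optimised at B3LYP-D3(BJ)/def2-SVP, the saddle point's and those of the minima on both sides, the barrier in electronic energy above the separated molecules in the gas phase comes to 29.7 kcal/mol at B3LYP-D3(BJ)/def2-SVP, 41.5 kcal/mol at M06-2X/def2-TZVP and 42.1 kcal/mol at ωB97M-V/def2-TZVP. The blind forecast of 30.0 kcal/mol for the barrier in electronic energy above the separated molecules at ωB97M-V/def2-TZVP//B3LYP-D3(BJ)/def2-SVP in the gas phase came out 12.1 kcal/mol too low.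

As for reaching the transition-state shapes, the electronic distortion energy of partner A at B3LYP-D3(BJ)/def2-SVP in the gas phase, 80.2 kcal/mol, is larger than that of partner B, 14.9 kcal/mol. Set against it is an electronic interaction energy of -65.4 kcal/mol between the two distorted partners at the transition state at B3LYP-D3(BJ)/def2-SVP in the gas phase. Between the frontier orbitals, the gap from the HOMO of partner A to the LUMO of partner B at B3LYP-D3(BJ)/def2-SVP, 7.4 eV, is smaller than the gap from the HOMO of partner B to the LUMO of partner A at B3LYP-D3(BJ)/def2-SVP, 7.8 eV.

Take the bond that H3 enters. The computed path has an N4-H3 distance of 1.02 Å at the product end of the path and an N4-H3 distance of 1.09 Å at the transition state. The forecast of 1.40 Å for N4-H3 came out 0.31 Å too long. Then the bond that H3 leaves, with an H3-N3 distance of 1.04 Å at the reactant end of the path and an H3-N3 distance of 1.63 Å at the transition state. The forecast of 1.20 Å for H3-N3 came out 0.43 Å too short. H2 has a C2-H2 distance of 1.29 Å and a C9-H2 distance of 1.53 Å.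

For how far each bond has come, by bond order is meant the Wiberg bond order in the IAO basis, by charge the IAO charge, at B3LYP-D3(BJ)/def2-SVP. N4-H3 stands at 75% of its change in bond order at the transition state, and H3-N3 stands at 75% of its change in bond order. C9-H2 stands at 36% of its change in bond order, and C2-H2 stands at 39% of its change in bond order. The two bonds between the heavy atoms of the ring show a C2-N3 bond order of 1.33 and a C9-N4 bond order of 1.25. On average the four forming and breaking bonds stand at 56% of their change in bond order. The path runs in one stage. On the position of the transition state, the blind forecast that the transition state would be central holds: the saddle point is central.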